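`O=[c:3]1[o:6][c:8](-c2ccc(C3CC3)cc2)[n:5][s:4]1`

We start with what the drawing gives us. The ring has five atoms: C3, O6, C8, N5 and S4. C3 carries the exocyclic carbonyl oxygen and is bonded to O6 and S4. C8 carries a phenyl ring, and that ring has a cyclopropyl group at its para position. N5 stands between C8 and S4.

On the board we have `O=[c:3]1[o:6][c:8](-c2ccc(C3CC3)cc2)[n:5][s:4]1>>O=[C:3]=[O:6].c1cc([C:8]#[N+:5][S-:4])ccc1C1CC1`.

The step drawn here, read from left to right, is a loss of carbon dioxide from a 1,3,4-oxathiazol-2-one to a nitrile sulfide.

Two bonds break, C8-O6 and S4-C3. C3 leaves with both its oxygens, and C8, N5 and S4 stay on the phenyl ring as a chain of three atoms.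

What should this cost? The forecaster reasoned that both bonds would stretch in one synchronous transition state. It mistook these two for the weakest bonds in the ring, though N5-S4 is weaker than C8-O6. The forecaster judged that the carbon flanked by O6 and S4 would need scant reorganization. The forecaster expected the aryl group on C8 to support the developing nitrile sulfide dipole. It thought the remote cyclopropyl group would add a small further help.

And the balance of the step? The forecaster reasoned that carbon dioxide would be extremely stable, but that the nitrile sulfide would be a high-energy dipole with a long polar nitrogen-sulfur bond. It expected the ring's stabilization to be lost as well. It concluded that the step would be uphill in electronic energy.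

Now we turn to the calculation, and we fix our terms: what follows is electronic energy at ωB97M-V/def2-TZVP on geometries from B3LYP-D3(BJ)/def2-SVP in the gas phase wherever nothing else is named, with each barrier counted from the reactant at its lowest located minimum.

At the saddle point we find a barrier in electronic energy above the reactant at its lowest located minimum at ωB97M-V/def2-TZVP//B3LYP-D3(BJ)/def2-SVP in the gas phase that comes to 40.8 kcal/mol.

The blind forecast of 33.0 kcal/mol for the barrier in electronic energy above the reactant at its lowest located minimum at ωB97M-V/def2-TZVP//B3LYP-D3(BJ)/def2-SVP in the gas phase lies 7.8 kcal/mol under the calculated value.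

Let us walk through the kinds of energy for this same saddle point. Next on the board goes a barrier in electronic energy with zero-point energy above the reactant at its lowest located minimum at ωB97M-V/def2-TZVP//B3LYP-D3(BJ)/def2-SVP in the gas phase that comes to 38.8 kcal/mol. For the enthalpy we write a barrier in enthalpy above the reactant at its lowest located minimum at ωB97M-V/def2-TZVP//B3LYP-D3(BJ)/def2-SVP in the gas phase that comes to 39.3 kcal/mol.

The free energy of activation is the free-energy difference between the saddle point and the reactant, the quantity that enters a rate through transition state theory.

We begin that column with a barrier in free energy (harmonic, 1 atm) above the reactant at its lowest located minimum at ωB97M-V/def2-TZVP//B3LYP-D3(BJ)/def2-SVP in the gas phase that comes to 37.0 kcal/mol. With the low modes treated after Grimme, we write a barrier in free energy (low modes after Grimme, 1 atm) above the reactant at its lowest located minimum at ωB97M-V/def2-TZVP//B3LYP-D3(BJ)/def2-SVP in the gas phase that comes to 37.7 kcal/mol. Now the standard state: we put down a barrier in free energy (harmonic, 1 M) above the reactant at its lowest located minimum at ωB97M-V/def2-TZVP//B3LYP-D3(BJ)/def2-SVP in the gas phase that comes to 37.0 kcal/mol. Beside it goes a barrier in free energy (low modes after Grimme, 1 M) above the reactant at its lowest located minimum at ωB97M-V/def2-TZVP//B3LYP-D3(BJ)/def2-SVP in the gas phase that comes to 37.7 kcal/mol.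

Where does the step lead? The path ends at a reaction energy in electronic energy between the minima at the two ends of the path at ωB97M-V/def2-TZVP//B3LYP-D3(BJ)/def2-SVP in the gas phase that comes to 17.1 kcal/mol. We also note a reaction energy in electronic energy between the minima at the two ends of the path at B3LYP-D3(BJ)/def2-SVP in the gas phase that comes to 8.4 kcal/mol. We finish with a reaction energy in electronic energy between the separate, relaxed molecules of the two sides at ωB97M-V/def2-TZVP//B3LYP-D3(BJ)/def2-SVP in the gas phase that comes to 21.7 kcal/mol.

The blind forecast of 8.0 kcal/mol for the reaction energy in electronic energy between the separate, relaxed molecules of the two sides at ωB97M-V/def2-TZVP//B3LYP-D3(BJ)/def2-SVP in the gas phase lies 13.7 kcal/mol under the calculated value.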